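Let us start with what is drawn on the board. In `CC[C:6](C)=[N+:3]=[N-:7]` the carbon C6 carries an ethyl group and a methyl group and is bonded to N3, which bears the formal positive charge; the terminal N7 bears the negative one. In `O=C[CH:2]=[CH2:5]` the carbon C2 carries the aldehyde group, and C5 is the free methylene end. The product is `CC[C@:6]1(C)[N:3]=[N:7][CH2:5][C@H:2]1C=O`, a five-membered ring as drawn. C6-C2 forms and N7-C5 forms. C6-N3 drops to a single bond, C2-C5 drops to a single bond, and N3-N7 ends as a double bond in the ring. At the saddle point the reacting atoms form a ring of five atoms, and the aldehyde carbonyl group is s-trans to the reacting C2-C5 double bond.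

Now our questions. How high is the barrier? And which number do we mean when we say that word?

We fix our convention: the level is ωB97M-V/def2-TZVP//B3LYP-D3(BJ)/def2-SVP in the gas phase and the energies are given in electronic energy, unless something else is named; a barrier is counted from the separated molecules. For this saddle point we then write down a barrier in electronic energy above the separated molecules at ωB97M-V/def2-TZVP//B3LYP-D3(BJ)/def2-SVP in the gas phase that comes to 6.5 kcal/mol.

We walk through the kinds of energy, beginning with the vibrations at rest. Next on the board is a barrier in electronic energy with zero-point energy above the separated molecules at ωB97M-V/def2-TZVP//B3LYP-D3(BJ)/def2-SVP in the gas phase that comes to 8.4 kcal/mol. Then comes a barrier in enthalpy above the separated molecules at ωB97M-V/def2-TZVP//B3LYP-D3(BJ)/def2-SVP in the gas phase that comes to 7.4 kcal/mol. The enthalpy of activation is the heat content of the saddle point minus that of the starting molecules, thermal terms included. What happens on the way to free energy? The computed answer is that going from electronic energy to free energy (harmonic, 1 atm) at B3LYP-D3(BJ)/def2-SVP in the gas phase raises the barrier, counted from the separated molecules, by 15.3 kcal/mol. On the board this appears as a barrier in free energy (harmonic, 1 atm) above the separated molecules at ωB97M-V/def2-TZVP//B3LYP-D3(BJ)/def2-SVP in the gas phase that comes to 21.7 kcal/mol. With the low modes treated the other way we have a barrier in free energy (low modes after Grimme, 1 atm) above the separated molecules at ωB97M-V/def2-TZVP//B3LYP-D3(BJ)/def2-SVP in the gas phase that comes to 21.9 kcal/mol. Then we change the standard state and find a barrier in free energy (harmonic, 1 M) above the separated molecules at ωB97M-V/def2-TZVP//B3LYP-D3(BJ)/def2-SVP in the gas phase that comes to 19.8 kcal/mol. With both changes made we read a barrier in free energy (low modes after Grimme, 1 M) above the separated molecules at ωB97M-V/def2-TZVP//B3LYP-D3(BJ)/def2-SVP in the gas phase that comes to 20.0 kcal/mol.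

What do other levels give for the same geometries? Side by side, keeping the structures of the saddle point and of the minima on both sides as B3LYP-D3(BJ)/def2-SVP gave them, the barrier in electronic energy above the separated molecules in the gas phase is 3.0 kcal/mol at B3LYP-D3(BJ)/def2-SVP, 1.9 kcal/mol at PBE0-D3(BJ)/def2-SVP, 3.7 kcal/mol at PBE0-D3(BJ)/def2-TZVP, 6.3 kcal/mol at ωB97X-D/6-311+G(d,p) and 6.5 kcal/mol at ωB97M-V/def2-TZVP. Against the level of the geometry itself, going from B3LYP-D3(BJ)/def2-SVP to PBE0-D3(BJ)/def2-SVP//B3LYP-D3(BJ)/def2-SVP, in electronic energy in the gas phase, lowers the barrier, counted from the separated molecules, by 1.1 kcal/mol. With the other basis, going from B3LYP-D3(BJ)/def2-SVP to PBE0-D3(BJ)/def2-TZVP//B3LYP-D3(BJ)/def2-SVP, in electronic energy in the gas phase, moves the barrier, counted from the separated molecules, by 0.7 kcal/mol, which counts as about the same. And finally, going from B3LYP-D3(BJ)/def2-SVP to ωB97X-D/6-311+G(d,p)//B3LYP-D3(BJ)/def2-SVP, in electronic energy in the gas phase, raises the barrier, counted from the separated molecules, by 3.2 kcal/mol.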